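Two bonds have to be made and two broken in `[H]/N=[C:7](C)\[C:9](C)=N\[H].C[NH:4]N>>[H]/N=[C:9](\C)[N:4](C)N.[H]/N=[CH:7]/C`: H4-C7 and N4-C9 are the new ones, N4-H4 and C7-C9 the ones lost. Sorted by what happens to the bonds, this step stands with steps that start from two molecules, from a public data set, recomputed at one level, in which likewise a carbon-hydrogen bond forms, a carbon-nitrogen bond forms, a carbon-carbon bond breaks and a hydrogen-nitrogen bond breaks. The class takes in which changing bonds share an atom and leaves out all else in a structure; in size the members go up to 10 non-hydrogen atoms.

What are the two molecules? One is a chain of four carbons with C7 and C9 at its centre, joined to each other by a single bond. Each of these two carbons carries a methyl group and a double bond to a nitrogen with one hydrogen on it, and the two imine groups stand side by side. The other molecule is methylhydrazine, in which N4 carries a methyl group, an amino group and H4. Neither molecule has a formal charge.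

Which atoms react? On the chain they are the two central carbons, and the imine nitrogens stand outside the list of changing bonds. In methylhydrazine they are N4, the nitrogen with the methyl group, and its hydrogen H4.

What shape do they take? At the saddle point the reacting atoms H4, C7, C9 and N4 form a ring of four atoms.

What is new in the products? C9 now bears N4 beside its methyl group and its imine nitrogen, and N4 bears C9, a methyl group and an amino group. In a separate molecule, C7 now bears the former H4 beside its methyl group and its imine nitrogen.

The two barriers are taken from the separated molecules; one level serves throughout, B3LYP-D3(BJ)/def2-SVP in the gas phase, for geometries and harmonic frequencies too; in this class two molecules meet at the saddle point. No vibration is ever at rest; what all of them keep at absolute zero is the zero-point energy, and its change enters the barrier. This step's barrier: 62.1 kcal/mol in electronic energy, 60.7 kcal/mol with zero-point energy; the correction is -1.4 kcal/mol. In the 88 steps counted for this class the median correction is -1.9 kcal/mol, four in five from -2.9 kcal/mol to -0.5 kcal/mol; this step's correction lies inside that range. To estimate a further step of this class, take 1.9 kcal/mol off its electronic barrier and expect to be within 1.4 kcal/mol, as for at least four in five counted steps. Checked on this step itself: 60.2 kcal/mol from the rule, 60.7 kcal/mol from the calculation, a distance of 0.5 kcal/mol, inside the margin.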